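A: The forecaster could see the structures, the bonds that change, the level and the medium. It could see no number of the calculation. The step as drawn is `C[C@H:1]1[CH:6]=[C:8](c2cccc([N+](=O)[O-])c2)[CH2:7][C:9]1=[O:2]>>C/[CH:1]=[CH:6]/[C:8](c1cccc([N+](=O)[O-])c1)=[CH2:7].[C-:9]#[O+:2]`.

B: Name it.

A: As drawn, from left to right, this step is a cheletropic loss of carbon monoxide from a cyclic ketone to a diene.

B: Read the ring for me before we go on.

A: The ring has five atoms: C1, C6, C8, C7 and C9. C9 is the carbonyl carbon, doubly bonded to O2 and flanked by C1 and C7. C1 carries a methyl group and a hydrogen, and C7 is a methylene. C8 bears an aryl ring with a nitro group at a meta position. C1-C9 and C7-C9 break. C1-C6 rises to a double bond, C8-C7 rises to a double bond, C9-O2 rises to a triple bond, and C6-C8 drops to a single bond. C1, C6, C8 and C7 remain as a chain of four carbons, and C9 leaves with O2.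

B: What did the forecaster make of the cost?

A: The forecaster reasoned that a pair of strong carbon-carbon sigma bonds had to be broken. It expected that cost to set the barrier.

B: And the two bonds to C9? They have different neighbours.

A: The forecaster judged that the two departing carbons differed. It reasoned that C1 with its methyl group should support partial radical character better than the bare methylene C7. It expected C1-C9 to be the longer of the two at the transition state.

B: And the overall look of that transition state?

A: The forecaster concluded that it should sit roughly midway along the path.

B: Now the calculation. What sort of path is it?

A: The path runs in one stage, and the saddle point carries a single imaginary frequency of 492i cm-1. Of the stretching of the two breaking bonds in the imaginary mode, C1-C9 makes up 35%, and of the stretching of the two breaking bonds in the imaginary mode, C7-C9 makes up 65%.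

B: Where do the two bonds start, and where do they stand at the top?

A: The ring begins with C1-C9 at 1.54 Å at the reactant end of the path and C7-C9 at 1.53 Å. The optimised transition state has C1-C9 at 2.19 Å at the transition state. The forecast of 2.25 Å for C1-C9 is 0.06 Å longer than the calculated value and counts as a hit. Next comes C7-C9 at 2.05 Å. The forecast of 2.05 Å for C7-C9 is exactly the calculated value and counts as a hit. C7-C9 at the transition state, 2.05 Å, is shorter than C1-C9, 2.19 Å.

B: How far has the bonding changed at that point?

A: The charges are IAO charges and the bond orders are of Wiberg's kind, in the IAO basis, at B3LYP-D3(BJ)/def2-SVP. The two breaking bonds show C1-C9 with a bond order of 0.36 at the transition state and C7-C9 with a bond order of 0.45. Around them stand C1-C6 with a bond order of 1.43, C8-C7 with a bond order of 1.35 and C6-C8 with a bond order of 1.37. The carbonyl end has C9-O2 with a bond order of 2.25.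

B: And the carbon that leaves?

A: C9 carries a charge of 0.39 e on C9 at the reactant end of the path and a charge of 0.20 e on C9 at the transition state.

B: So where on the path does the saddle point stand?

A: C1-C9 stands at 62% of its change in bond order, and C7-C9 stands at 54% of its change in bond order. The path has a synchronicity of 0.93 at the transition state. The two breaking bonds have made 58% of their change in bond order on average at the transition state. The blind forecast that the transition state would be central holds: the saddle point is central.

B: That leaves the energies.

A: Energies are given in free energy (low modes after Grimme, 1 atm) at ωB97M-V/def2-TZVP//B3LYP-D3(BJ)/def2-SVP in the gas phase, unless something else is named, and a barrier is counted from the minimum at the reactant end of the path. The step carries a 17.4 kcal/mol reaction energy in free energy (low modes after Grimme, 1 atm) between the minima at the two ends of the path at ωB97M-V/def2-TZVP//B3LYP-D3(BJ)/def2-SVP in the gas phase. The climb comes out as a barrier of 51.4 kcal/mol in free energy (low modes after Grimme, 1 atm) above the minimum at the reactant end of the path at ωB97M-V/def2-TZVP//B3LYP-D3(BJ)/def2-SVP in the gas phase. The blind forecast of 45.0 kcal/mol for the barrier in free energy (low modes after Grimme, 1 atm) above the minimum at the reactant end of the path at ωB97M-V/def2-TZVP//B3LYP-D3(BJ)/def2-SVP in the gas phase lies 6.4 kcal/mol under the calculated value.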